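Exam question: for the step `c1coc(C[C:7](Cc2ccco2)=[O+:6][O-:4])c1.[OH2:3]>>c1coc(C[C:7](Cc2ccco2)([O:6][OH:4])[OH:3])c1`, which bonds change, where does the transition state lie, and how high is the barrier?

Answer. C7 is the carbon at the centre of the reacting group. It carries two methylene groups and a double bond to O6. Each methylene group bears a five-membered ring with one ring oxygen, and the two substituents are alike as drawn. O6 carries the formal positive charge and is bonded to O4, which carries the formal negative charge. The other partner is a single water molecule, with O3 bonded to H3 and to a second hydrogen that stays on O3.

As drawn, from left to right, this step is a gas-phase addition of the O-H bond of a single water or alcohol molecule across a carbonyl oxide.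

Reading the two sides of the drawing, C7-O3 forms, O4-H3 forms and O3-H3 breaks. C7-O6 drops to a single bond. In the product C7 holds four single bonds: to the two methylene groups, to O3, which keeps its hydrogen as a hydroxyl group, and to O6. O6 is in turn bonded to O4, and O4 bears the former H3. H3 thus moves from O3 to O4, and the formal charges on O6 and O4 are gone. Two bonds form and one breaks.

The rest comes from the calculation. What follows is electronic energy at B3LYP-D3(BJ)/def2-SVP in the gas phase wherever nothing else is named, with each barrier counted from the complex of the two partners. Throughout, the bond orders are of Wiberg's kind, in the IAO basis.

On the climb, the distances to look at are those of C7-O3, O4-H3 and O3-H3. 25% into the stretch of the path in which the bonds change, the electronic energy at B3LYP-D3(BJ)/def2-SVP in the gas phase stands at 9.3 kcal/mol above the complex of the two partners; C7-O3 is 2.11 Å long (bond order 0.23), O4-H3 is 1.55 Å long (0.22), O3-H3 is 1.04 Å long (0.66).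

Where on the path does the transition state lie? The transition state comes at 35% of the stretch of the path in which the bonds change.

How high is the barrier? The calculation gives a barrier in electronic energy above the complex of the two partners at B3LYP-D3(BJ)/def2-SVP in the gas phase that comes to 9.8 kcal/mol. Beside it stands a barrier in electronic energy above the complex of the two partners at ωB97M-V/def2-TZVP//B3LYP-D3(BJ)/def2-SVP in the gas phase that comes to 11.5 kcal/mol.

How far have the bonds come at the transition state? Judged by how far the bond changes have come at the transition state, 28% on average (under 40% early, over 60% late), the transition state is early; the per cent of the stretch says where it lies on the way, which is another measure. Along the path the bonds change in one stage.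

Do O4-H3 and O3-H3 change together or one after the other? Along the path O4-H3 and O3-H3 change together.

Which of the two has come further at the transition state? O4-H3 and O3-H3 are about equally far along at the transition state. In numbers, O4-H3 reaches half of its change at 43% of the stretch of the path in which the bonds change, and O3-H3 reaches half of its change at 43% of that stretch.

On the far side of the transition state, the same three bonds are the ones to look at, with H3 between O3 and O4. 51% into the stretch of the path in which the bonds change, the electronic energy at B3LYP-D3(BJ)/def2-SVP in the gas phase stands at 2.3 kcal/mol above the complex of the two partners; C7-O3 is 1.91 Å long (bond order 0.59), O4-H3 is 1.04 Å long (0.64), O3-H3 is 1.46 Å long (0.24).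

At 51% of that stretch the path is not yet at its end: the energy there lies 31.6 kcal/mol above the minimum at the product end of the path. The step as a whole comes out with a reaction energy in electronic energy between the minima at the two ends of the path at B3LYP-D3(BJ)/def2-SVP in the gas phase that comes to -29.3 kcal/mol.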